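In `CC(C)(C)[C:8]#[N+:5][N-:1]C.FC(F)(F)[C:6]#[CH:2]>>CC(C)(C)[c:8]1[n:5][n:1](C)[cH:2][c:6]1C(F)(F)F`, I count C8-C6 and N1-C2 as the bonds to be made; is any bond broken, and what stands at each reacting atom?

The step drawn here, read from left to right, is a 1,3-dipolar cycloaddition of a nitrile imine to an alkyne.

Yes, those are the two new bonds, and no link between two atoms is gone on the product side. C8-C6 joins the carbon end of the nitrile imine to one alkyne carbon, and N1-C2 joins its nitrogen end to the other. Look at the left side next. In the nitrile imine, C8 carries a tert-butyl group and is triply bonded to N5, which has a formal positive charge. N1 has a formal negative charge and carries a methyl group. In the alkyne, C6 carries a trifluoromethyl group and C2 carries a hydrogen. On the right stands a neutral pyrazole, a five-membered ring with two neighbouring nitrogen atoms. Its ring runs C8, N5, N1, C2, C6 and back to C8. C8-N5 is triple on the left and double on the right, as drawn, and C6-C2 is likewise triple on the left and double on the right. The tert-butyl group on C8 and the trifluoromethyl group on C6 stand on neighbouring ring atoms.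

Electronic energies in the gas phase are used throughout; reaction energies are differences between the separate, relaxed molecules of the two sides; one set of geometries, optimised at B3LYP-D3(BJ)/def2-SVP, serves both levels. For this step the calculation gives a reaction energy of -112.3 kcal/mol at B3LYP/def2-SVP and of -120.3 kcal/mol at B3LYP-D3(BJ)/def2-SVP: the reaction energy shifts by -8.0 kcal/mol. For this class (384 counted steps), the same change of level shifts the reaction energy by -7.7 kcal/mol in the median, by -9.7 kcal/mol to -5.3 kcal/mol in eight of ten; this step, one of those counted, lies inside that span. On a further step of the class, the estimate of the reaction energy at B3LYP-D3(BJ)/def2-SVP is the value at B3LYP/def2-SVP less 7.7 kcal/mol, usually to within 2.4 kcal/mol, that span's farthest reach from its median; that margin is on the change of level alone. For this step the rule yields -112.3 kcal/mol less 7.7 kcal/mol, that is -120.0 kcal/mol; the calculation at B3LYP-D3(BJ)/def2-SVP has -120.3 kcal/mol, 0.3 kcal/mol away, inside the margin.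

How often such an estimate holds was counted on some computed cases of the class; for further cases it may hold less often.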